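Start with what is drawn. The imine `C[C:5](C)=[NH:9]` carries two methyl groups on its carbon C5, and its nitrogen N9 bears one hydrogen. The epoxide `[CH3:1][CH:6]1[CH2:3]O1` is a three-membered ring made of the oxygen, the methylene carbon C3 and the carbon C6, and C6 carries the methyl group whose carbon is C1 and one of whose hydrogens is H1. The product `[CH2:1]=[CH:6]O[CH2:3][C:5](C)(C)[NH2:9]` is a vinyl ether with an amino group on a carbon that has no hydrogen left. To get there, C3-C5 forms and H1-N9 forms, while C6-C3 breaks and C1-H1 breaks. C6-C1 rises to a double bond and C5-N9 drops to a single bond. The oxygen keeps both of its carbon neighbours throughout. The reacting atoms form a ring of six at the transition state.

What would one expect from these structures alone? The forecaster reasoned that the ring bond to be cut was still a whole sigma bond and that the imine would be a reluctant partner for this kind of group transfer. It reasoned that building a carbon with four carbon or nitrogen neighbours at C5 while opening the ring should demand considerable reorganisation, so the barrier was expected to lie above that of an ordinary ene reaction. The forecaster thought the nitrogen lone pair would take up hydrogen readily while C5 would be hard to reach, so the hydrogen shift should come ahead of the carbon-carbon bond. It pictured the loosened C1-H1 pushing electron density toward C6-C3, with C3 expected to swing over to C5 only afterwards. The saddle point should then have the hydrogen about midway and the new carbon-carbon bond still distant, which the forecaster judged to be a central position overall. The path was expected to show two stages under one barrier, hydrogen transfer and then ring opening with carbon-carbon bond formation.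

Now to the computed path. For the conventions, the level is B3LYP-D3(BJ)/def2-SVP in the gas phase and the energies are given in electronic energy, unless something else is named; a barrier is counted from the complex of the two partners; the bond orders are of Wiberg's kind, in the IAO basis.

The place to look is the top of the hill, where the hydrogen sits between C1 and N9 and the epoxide carbon C3 sits between C6 and C5: at 40% of the stretch of the path in which the bonds change the electronic energy at B3LYP-D3(BJ)/def2-SVP in the gas phase is 56.7 kcal/mol above the complex of the two partners, with C3-C5 at 2.32 Å (bond order 0.31), H1-N9 at 1.11 Å (0.69), C6-C3 at 1.74 Å (0.57), C1-H1 at 1.68 Å (0.21). The hydrogen is thus further toward N9 than the roughly midway position that was forecast. The blind forecast that the transition state would be central holds: judged by how far the bond changes have come, the transition state is central.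

How high is that top? At the level of the geometry the climb comes out as a 56.7 kcal/mol barrier in electronic energy above the complex of the two partners at B3LYP-D3(BJ)/def2-SVP in the gas phase. The single-point energies on the same geometries give a 64.8 kcal/mol barrier in electronic energy above the complex of the two partners at ωB97M-V/def2-TZVP//B3LYP-D3(BJ)/def2-SVP in the gas phase. On the height, the blind forecast of 46.0 kcal/mol for the barrier in electronic energy above the complex of the two partners at B3LYP-D3(BJ)/def2-SVP in the gas phase was 10.7 kcal/mol too low.

Next, the sequence of the hydrogen transfer and the carbon-carbon bond. The blind forecast that C1-H1 would change before C3-C5 along the path holds: along the path C3-C5 lags behind C1-H1. As for the profile as a whole, the forecast that the path would run in two stages does not hold: the path runs in one stage.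

What remains is the product end, where the thing to check is the contact between C3 and C5 and what is left between C6 and C3: at 95% of the stretch of the path in which the bonds change the electronic energy at B3LYP-D3(BJ)/def2-SVP in the gas phase is 23.1 kcal/mol above the complex of the two partners, with C3-C5 at 1.92 Å (bond order 0.82), H1-N9 at 1.02 Å (0.89), C6-C3 at 2.17 Å (0.04), C1-H1 at 2.13 Å (0.03).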